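`Br/[CH:1]=[CH:2]/[CH:3]=[CH2:6].O=C/[CH:5]=[CH:9]/Cl`

Six atoms carry all the change in this step: C1, C2, C3 and C6 of the diene `[CH2:6]=[CH:3]/[CH:2]=[CH:1]/Br`, and C5 and C9 of its partner `O=C/[CH:5]=[CH:9]/Cl`. At the saddle point these reacting atoms form a ring of six, with the diene s-cis and the approach exo. What has to happen can be read from the drawn structures. C6-C5 forms and C1-C9 forms. C6-C3 drops to a single bond, C2-C1 drops to a single bond, and C5-C9 drops to a single bond. C3-C2 rises to a double bond. What results is `O=C[C@H:5]1[CH2:6][CH:3]=[CH:2][C@H:1](Br)[C@@H:9]1Cl`, a cyclohexene in which the bromine stands on C1, the chlorine on C9 and the aldehyde group on C5.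

So much for the drawing. A sceptic now wants a number, and at once has to ask what kind of number it is. How high is the barrier, from where is it counted, and at which level was the geometry found? One convention must stand before anything else: unless something else is named, an energy here is an electronic energy at B3LYP-D3(BJ)/def2-SVP in the gas phase, and a barrier is counted from the separated molecules. The saddle point and the minima on both sides were optimised at that level; every other level named below is a single point on those geometries.

What does the geometry's own level give? For the climb, the calculation finds a barrier in electronic energy above the separated molecules at B3LYP-D3(BJ)/def2-SVP in the gas phase that comes to 11.9 kcal/mol. For the whole step it returns a reaction energy of -45.5 kcal/mol in electronic energy between the separate, relaxed molecules of the two sides at B3LYP-D3(BJ)/def2-SVP in the gas phase.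

How does the dispersion term enter this figure? Here at B3LYP-D3(BJ)/def2-SVP, in electronic energy, the D3(BJ) dispersion term lowers the barrier, counted from the separated molecules, by 11.9 kcal/mol. With the term left out, one obtains a barrier in electronic energy above the separated molecules at B3LYP/def2-SVP//B3LYP-D3(BJ)/def2-SVP in the gas phase that comes to 23.8 kcal/mol, and beside it stands a reaction energy of -35.0 kcal/mol in electronic energy between the separate, relaxed molecules of the two sides at B3LYP/def2-SVP//B3LYP-D3(BJ)/def2-SVP in the gas phase.

What happens when the name of the basis set changes and the rest of the name stays? On the same geometries the result is a barrier in electronic energy above the separated molecules at B3LYP-D3(BJ)/def2-TZVP//B3LYP-D3(BJ)/def2-SVP in the gas phase that comes to 16.4 kcal/mol. Against the geometry's own level, in electronic energy in the gas phase, the change from B3LYP-D3(BJ)/def2-SVP to B3LYP-D3(BJ)/def2-TZVP//B3LYP-D3(BJ)/def2-SVP raises the barrier, counted from the separated molecules, by 4.5 kcal/mol. The reaction energy belongs beside it: the computed value is a reaction energy of -37.1 kcal/mol in electronic energy between the separate, relaxed molecules of the two sides at B3LYP-D3(BJ)/def2-TZVP//B3LYP-D3(BJ)/def2-SVP in the gas phase.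

The two remaining levels share a different first name. What do they say of the same step? One of them comes out with a barrier in electronic energy above the separated molecules at M06-2X/6-31G(d)//B3LYP-D3(BJ)/def2-SVP in the gas phase that comes to 14.3 kcal/mol. As a shift, in electronic energy in the gas phase, the change from B3LYP-D3(BJ)/def2-SVP to M06-2X/6-31G(d)//B3LYP-D3(BJ)/def2-SVP raises the barrier, counted from the separated molecules, by 2.4 kcal/mol. The step as a whole has a reaction energy of -50.5 kcal/mol in electronic energy between the separate, relaxed molecules of the two sides at M06-2X/6-31G(d)//B3LYP-D3(BJ)/def2-SVP in the gas phase.

And the other of the pair? On those geometries it leaves a barrier in electronic energy above the separated molecules at M06-2X/def2-TZVP//B3LYP-D3(BJ)/def2-SVP in the gas phase that comes to 18.1 kcal/mol, along with a reaction energy of -43.7 kcal/mol in electronic energy between the separate, relaxed molecules of the two sides at M06-2X/def2-TZVP//B3LYP-D3(BJ)/def2-SVP in the gas phase. Set against the starting value, in electronic energy in the gas phase, the change from B3LYP-D3(BJ)/def2-SVP to M06-2X/def2-TZVP//B3LYP-D3(BJ)/def2-SVP raises the barrier, counted from the separated molecules, by 6.2 kcal/mol.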